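How far along its path does the saddle point of the following step lie, and where does it stand among the steps of its class? At the reactant end of the path, before any bond has started to change, there is a single molecule, `C[C@@H:4]1[O:5][C:1](=O)[CH2:7][CH:8]=[C:3]1c1cccc(C#N)c1`. Its ring holds six atoms, read round in order as C4, O5, C1, C7, C8 and C3. C4 carries a methyl group and one hydrogen and is the stereocentre of the molecule. O5 is the ring oxygen, bonded to C4 and to C1. C1 is the carbonyl carbon of the ester group, bearing a second oxygen by a double bond and otherwise joined to O5 and C7. C7 is a methylene carbon, and C8 carries one hydrogen and stands double-bonded to C3. C3 carries a phenyl ring, and that phenyl ring has a cyano group meta to the point of attachment.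

The step as drawn is `C[C@@H:4]1[O:5][C:1](=O)[CH2:7][CH:8]=[C:3]1c1cccc(C#N)c1>>C/[CH:4]=[C:3](/c1cccc(C#N)c1)[CH:8]=[CH2:7].O=[C:1]=[O:5]`. As drawn, from left to right, this step is a retro-hetero-Diels-Alder loss of carbon dioxide from a 3,6-dihydro-2-pyranone to a diene.

Two bonds break, C7-C1 and C4-O5, and both are bonds of the ring. C1 departs with O5 and its carbonyl oxygen as carbon dioxide, `O=[C:1]=[O:5]`. C4, C3, C8 and C7 remain joined as the chain of the diene `[CH2:7]=[CH:8]/[C:3](=[CH:4]\C)c1cccc(C#N)c1`. Along that chain C7-C8 rises to a double bond, C3-C4 rises to a double bond and C8-C3 drops to a single bond. In the departing fragment O5-C1 rises to a double bond. The groups at these atoms stay where they are drawn. C4 keeps its methyl group and its hydrogen, and in the diene it is a doubly bonded carbon. C3 keeps the cyano-bearing phenyl ring, which stands on an inner carbon of the diene. C7 becomes the methylene end of the diene, with two hydrogens and a double bond to C8. C8 keeps its single hydrogen. The cyano group and the phenyl ring hold none of the labelled bonds. One molecule enters the step and two leave it. How far have C7-C1 and C4-O5 come at the saddle point, and how high does the path climb?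

How far a bond has come means the share that it has made of its change in Wiberg bond order between the path's two ends; energies are electronic, at B3LYP-D3(BJ)/def2-SVP, in the gas phase, counted from the minimum at the reactant end of the path. The barrier comes to 44.5 kcal/mol, the reaction energy to +2.1 kcal/mol. At the saddle point C7-C1 measures 1.81 Å (bond order 0.57) and C4-O5 measures 2.20 Å (bond order 0.26). 56%: so far, on the mean, the two breaking bonds have come at the saddle point; over 494 steps of the class, computed alike, the median is 53%, and the middle eight tenths run from 50% to 56%: this step lies at the upper edge of that span, within a point of its end. These steps split at their median reaction energy, -0.4 kcal/mol: the half with the lower reaction energies has its saddle points at a median of 53%, the other half at 54%: within a point of each other: in this class the two halves do not part; this step is of the half with the higher reaction energies. Three classes computed alike, in the order of their median reaction energies, each with that median and with the median of how far the bonds have come at its saddle points: 69 steps of the kind a 1,3-dipolar cycloaddition of a nitrile oxide to a nitrile: -52.6 kcal/mol, 21%; 53 steps of the kind a [2+2] cycloaddition of a ketene with an alkene to a cyclobutanone: -28.4 kcal/mol, 41%; this step's own class, 494 steps: -0.4 kcal/mol, 53%. Over the steps of this step's class the bond in C7-C1's place is the further along at the saddle point in 0 of every 100, the one in C4-O5's place in 100; in 0 the two are level or no call can be made; in this step C4-O5 is the further along. In this step's class the bonds have come within 3 points of the class's median in eight of ten or more of the steps: so much to allow for on a next step of the class.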